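The step as drawn is `O=C[C:6]([CH:1]=[CH2:3])=[CH2:2].C/[N:9]=[CH:8]/C1OCCO1>>C[N:9]1[CH2:3][CH:1]=[C:6](C=O)[CH2:2][C@H:8]1C1OCCO1`. The formyl group sits on C6, an inner carbon of the chain C3, C1, C6, C2, and both ends of that chain, C2 and C3, are bare methylene carbons. On the other partner, N9 carries a methyl group and C8 carries a dioxolanyl group.

The step drawn here, read from left to right, is a hetero-Diels-Alder reaction of a diene with a heterodienophile.

Two bonds form, C2-C8 and C3-N9. C6-C1 rises to a double bond, while C2-C6, C1-C3 and C8-N9 each drop to a single bond. The path passes through an exo transition state.

The forecaster reasoned that the formyl group would draw electron density from the diene. The forecaster judged neutral imines to be sluggish partners, and it expected a barrier somewhat above that of a simple hydrocarbon cycloaddition. For the reaction energy, two pi bonds would be traded for two sigma bonds. The forecaster expected a reaction that releases energy, and it thought the imine partner would reduce that release only a little.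

What follows is electronic energy at ωB97M-V/def2-TZVP on geometries from B3LYP-D3(BJ)/def2-SVP in the gas phase, with each barrier counted from the separated molecules, wherever nothing else is named. The calculation gives a barrier of 18.9 kcal/mol at ωB97M-V/def2-TZVP//B3LYP-D3(BJ)/def2-SVP in the gas phase, in electronic energy, above the separated molecules. The blind forecast of 26.0 kcal/mol for the barrier in electronic energy above the separated molecules at ωB97M-V/def2-TZVP//B3LYP-D3(BJ)/def2-SVP in the gas phase proved 7.1 kcal/mol too high.

The same saddle point can be quoted in other kinds of energy. With zero-point energy included, the figure is a barrier of 21.2 kcal/mol at ωB97M-V/def2-TZVP//B3LYP-D3(BJ)/def2-SVP in the gas phase, in electronic energy with zero-point energy, above the separated molecules. Enthalpy brings a barrier of 20.1 kcal/mol at ωB97M-V/def2-TZVP//B3LYP-D3(BJ)/def2-SVP in the gas phase, in enthalpy, above the separated molecules. The harmonic treatment of free energy then yields a barrier of 35.5 kcal/mol at ωB97M-V/def2-TZVP//B3LYP-D3(BJ)/def2-SVP in the gas phase, in free energy (harmonic, 1 atm), above the separated molecules. The treatment of low modes after Grimme places the entropy of each vibration between that of a harmonic oscillator and that of a free rotor, the closer to the rotor the softer the vibration, while zero-point energy and enthalpy stay harmonic. This treatment gives a barrier of 35.8 kcal/mol at ωB97M-V/def2-TZVP//B3LYP-D3(BJ)/def2-SVP in the gas phase, in free energy (low modes after Grimme, 1 atm), above the separated molecules. A change of standard state leaves a barrier of 33.9 kcal/mol at ωB97M-V/def2-TZVP//B3LYP-D3(BJ)/def2-SVP in the gas phase, in free energy (low modes after Grimme, 1 M), above the separated molecules.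

The geometries now stay as they are, and only the method of the energy changes. The barrier in electronic energy above the separated molecules in the gas phase, always with the saddle point and the minima on both sides as optimised at B3LYP-D3(BJ)/def2-SVP, comes to 10.8 kcal/mol at B3LYP-D3(BJ)/def2-SVP, 23.3 kcal/mol at B3LYP/6-31G(d), 16.5 kcal/mol at B3LYP-D3(BJ)/def2-TZVP, 13.9 kcal/mol at PBE0-D3(BJ)/def2-TZVP and 18.9 kcal/mol at ωB97M-V/def2-TZVP. Taken singly, going from B3LYP-D3(BJ)/def2-SVP to B3LYP-D3(BJ)/def2-TZVP//B3LYP-D3(BJ)/def2-SVP, in electronic energy in the gas phase, raises the barrier, counted from the separated molecules, by 5.7 kcal/mol.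

Solvent comes last. The barrier, counted from the separated molecules, rises by 2.3 kcal/mol on the way from the gas phase into a conductor-like polarizable continuum model of acetonitrile, at B3LYP-D3(BJ)/def2-SVP, in electronic energy.

Now the end of the path. The step shows a -34.7 kcal/mol reaction energy at ωB97M-V/def2-TZVP//B3LYP-D3(BJ)/def2-SVP in the gas phase, in electronic energy, between the minima at the two ends of the path. On the reaction energy, the blind forecast of -31.0 kcal/mol for the reaction energy in electronic energy between the separate, relaxed molecules of the two sides at ωB97M-V/def2-TZVP//B3LYP-D3(BJ)/def2-SVP in the gas phase proved 8.9 kcal/mol too high.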